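What could the forecaster see, and what was hidden from it? It saw the two drawn structures, the reactant `C#[C:2][NH:5][C:7](N)=[CH2:1]` and the product `[H]/[N:5]=[C:7](/N)[CH2:1][C:2]#C`, and the list of bonds that change. It saw no length, no bond order and no energy.

The drawings alone say this much. In the reactant the alkynyl carbon C2 is bonded to N5, N5 to C7, and C7 carries an amino group and a double bond to the methylene carbon C1. In the product C2 is bonded to C1. N5-C2 breaks, C1-C2 forms, C1-C7 drops to a single bond, and C7-N5 rises to a double bond. The reacting atoms C2, N5, C7 and C1 make a ring of four atoms at the transition state.

How high would the barrier be? The forecaster reasoned that a shift of a carbon group over three atoms has no favourable cyclic overlap, so it expected a tight transition state with C2 bridging both N5 and C1. The forecaster thought that a linear alkynyl group should bridge well, and that the amino group on C7 would help by feeding electron density into the three-atom fragment. It still expected a cost above that of a rearrangement over six atoms.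

Where would the transition state stand? The forecaster judged the product to be the stabler side, and it thought that this should pull the transition state toward the reactant. It argued that in a bridged geometry both partial bonds would be long and alike, so its guess was a central transition state. The forming bond was expected to be somewhat longer than the breaking one.

Bond orders (Wiberg, IAO basis) and IAO charges are ours, at B3LYP-D3(BJ)/def2-SVP on the geometries of the RGD1 data set. The saddle point and the energies are that set's own: electronic energies at B3LYP-D3/TZVP in the gas phase, each side as the set optimised it. The set assigned the saddle point to this reaction with a trained classifier, and it reports no path followed from it at a DFT level. In the set the step runs the other way round, from the side told here as the product; the barrier at the set's level is counted from the set's own energies of the saddle point and of the side told here as the reactant.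

What has to be known about the bridge? The breaking bond comes to mind as one asks, and the optimised saddle point has N5-C2 at 1.44 Å at the transition state. On that distance: the forecast of 1.95 Å for N5-C2 was 0.51 Å too long. The other arm of the bridge is the new carbon-carbon contact, for which the geometry shows C1-C2 at 1.89 Å. The forecast of 2.15 Å for C1-C2 was 0.26 Å too long.

Do lengths alone tell how much bonding each arm holds? The bond orders speak to that: the saddle point has N5-C2 with a bond order of 0.96 and C1-C2 with a bond order of 0.55. The two bonds inside the three-atom frame appear as C1-C7 with a bond order of 1.18 and C7-N5 with a bond order of 1.34. As shares of the change between the two sides: N5-C2 stands at 14% of its change in bond order, and C1-C2 stands at 51% of its change in bond order. At the transition state, C1-C2 is further along than N5-C2. Averaged, the two forming and breaking bonds have made 33% of their change in bond order on average at the transition state. As for the place of the saddle point, the blind forecast that the transition state would be central does not hold: the transition state is early.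

How do the two sides stand in energy? The calculation finds a reaction energy of -15.1 kcal/mol. For the way back there is a reverse barrier of 73.6 kcal/mol above the product. What remains is the climb in the forward direction, which comes out as a 58.5 kcal/mol barrier above the reactant. On this height, the blind forecast of 40.0 kcal/mol for the barrier was 18.5 kcal/mol too low.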